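`CC(=O)[C:3]#[N+:7][S-:1].C[C:4](C)=[N:8]C1CC1`

Two bonds have to be made, C3-C4 and S1-N8, and the reaction as drawn is `CC(=O)[C:3]#[N+:7][S-:1].C[C:4](C)=[N:8]C1CC1>>CC(=O)[C:3]1=[N:7][S:1][N:8](C2CC2)[C:4]1(C)C`. No bond is drawn as breaking. The left-hand partner is a chain of C3, N7 and S1: C3 bears an acetyl group, N7 carries the formal positive charge and S1 the formal negative charge. In the other partner, C4 bears two methyl groups and is double-bonded to N8, which bears the cyclopropyl group. C4-N8 drops to a single bond, and C3-N7, drawn triple on the left, is drawn double on the right. C3 is joined to C4 and S1 to N8, so a ring closes. The new ring of the product has five members. As drawn, from left to right, this step is a 1,3-dipolar cycloaddition of a nitrile sulfide to an imine. This way round is one of two ways in which these two partners could add; calculation alone does not settle which way such partners take in an experiment.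

How high is the path between the two sides, and what exactly is meant by that height? Which kind of energy is being quoted, from which level, in which medium, and how far does the number move with each of these choices?

One convention comes ahead of any number: what follows is electronic energy at ωB97M-V/def2-TZVP on geometries from B3LYP-D3(BJ)/def2-SVP in the gas phase, with each barrier counted from the separated molecules, wherever nothing else is named. On that footing the calculation finds a 16.6 kcal/mol barrier in electronic energy above the separated molecules at ωB97M-V/def2-TZVP//B3LYP-D3(BJ)/def2-SVP in the gas phase. The kinds of energy now follow one another for this same saddle point. Next comes a 17.6 kcal/mol barrier in electronic energy with zero-point energy above the separated molecules at ωB97M-V/def2-TZVP//B3LYP-D3(BJ)/def2-SVP in the gas phase. For enthalpy there is a 17.0 kcal/mol barrier in enthalpy above the separated molecules at ωB97M-V/def2-TZVP//B3LYP-D3(BJ)/def2-SVP in the gas phase. Going from electronic energy to enthalpy at B3LYP-D3(BJ)/def2-SVP in the gas phase moves the barrier, counted from the separated molecules, by 0.4 kcal/mol: the two values count as about the same. Free energy then stands as a 31.6 kcal/mol barrier in free energy (harmonic, 1 atm) above the separated molecules at ωB97M-V/def2-TZVP//B3LYP-D3(BJ)/def2-SVP in the gas phase. Going from electronic energy to free energy (harmonic, 1 atm) at B3LYP-D3(BJ)/def2-SVP in the gas phase raises the barrier, counted from the separated molecules, by 15.0 kcal/mol. The treatment of low modes after Grimme gives each vibration an entropy between that of a harmonic oscillator and that of a free rotor, the closer to the rotor the softer the vibration, while zero-point energy and enthalpy stay harmonic. With that treatment the step has a 31.9 kcal/mol barrier in free energy (low modes after Grimme, 1 atm) above the separated molecules at ωB97M-V/def2-TZVP//B3LYP-D3(BJ)/def2-SVP in the gas phase. The remaining choice is the standard state. Harmonic modes on the other standard state give a 29.7 kcal/mol barrier in free energy (harmonic, 1 M) above the separated molecules at ωB97M-V/def2-TZVP//B3LYP-D3(BJ)/def2-SVP in the gas phase. The low-mode treatment on that same standard state gives a 30.0 kcal/mol barrier in free energy (low modes after Grimme, 1 M) above the separated molecules at ωB97M-V/def2-TZVP//B3LYP-D3(BJ)/def2-SVP in the gas phase.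

Back in electronic energy, the geometries now stay fixed and only the level of the energy varies. On the geometries optimised at B3LYP-D3(BJ)/def2-SVP, the saddle point's and those of the minima on both sides, the barrier in electronic energy above the separated molecules in the gas phase comes to 10.4 kcal/mol at B3LYP-D3(BJ)/def2-SVP, 13.4 kcal/mol at PBE0-D3(BJ)/def2-TZVP, 17.5 kcal/mol at ωB97X-D/6-311+G(d,p), 15.4 kcal/mol at ωB97X-D/def2-SVP and 16.6 kcal/mol at ωB97M-V/def2-TZVP. Each entry can also be set against the geometry's own level. In electronic energy in the gas phase, the change from B3LYP-D3(BJ)/def2-SVP to PBE0-D3(BJ)/def2-TZVP//B3LYP-D3(BJ)/def2-SVP raises the barrier, counted from the separated molecules, by 3.0 kcal/mol. In the same comparison, in electronic energy in the gas phase, the change from B3LYP-D3(BJ)/def2-SVP to ωB97X-D/def2-SVP//B3LYP-D3(BJ)/def2-SVP raises the barrier, counted from the separated molecules, by 5.0 kcal/mol. Likewise, in electronic energy in the gas phase, the change from B3LYP-D3(BJ)/def2-SVP to ωB97X-D/6-311+G(d,p)//B3LYP-D3(BJ)/def2-SVP raises the barrier, counted from the separated molecules, by 7.1 kcal/mol.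

Continuum solvent comes last, with two solvents and two models for each. For the first solvent, at B3LYP-D3(BJ)/def2-SVP, in electronic energy, a conductor-like polarizable continuum model of acetonitrile in place of the gas phase raises the barrier, counted from the separated molecules, by 3.1 kcal/mol, and at B3LYP-D3(BJ)/def2-SVP, in electronic energy, the SMD (solvation model based on density) continuum model of acetonitrile in place of the gas phase raises the barrier, counted from the separated molecules, by 4.5 kcal/mol. For the second solvent, at B3LYP-D3(BJ)/def2-SVP, in electronic energy, a conductor-like polarizable continuum model of toluene in place of the gas phase raises the barrier, counted from the separated molecules, by 1.6 kcal/mol, and at B3LYP-D3(BJ)/def2-SVP, in electronic energy, the SMD (solvation model based on density) continuum model of toluene in place of the gas phase raises the barrier, counted from the separated molecules, by 3.5 kcal/mol.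

Where does the step lead? The path has a reaction energy of -21.1 kcal/mol in electronic energy between the minima at the two ends of the path at B3LYP-D3(BJ)/def2-SVP in the gas phase. It also has a reaction energy of -34.5 kcal/mol in electronic energy between the minima at the two ends of the path at ωB97M-V/def2-TZVP//B3LYP-D3(BJ)/def2-SVP in the gas phase.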